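The two reactions are drawn as `COC(=O)[N:8]=[N+:1]=[N-:7].CC[CH:9]=[C:5](C)C>>CC[C@H:9]1[N:8](C(=O)OC)[N:1]=[N:7][C:5]1(C)C` for the ethyl member and `COC(=O)[N:8]=[N+:1]=[N-:7].C[C:5](C)=[CH:9]C(=O)C(F)(F)F>>COC(=O)[N:8]1[N:1]=[N:7][C:5](C)(C)[C@H:9]1C(=O)C(F)(F)F` for the trifluoroacetyl member. Both start from the same azide, `COC(=O)[N:8]=[N+:1]=[N-:7]`, with its ester group on N8. Both alkenes carry two methyl groups on C5. Two bonds form, N8-C9 and N7-C5, and they close a ring of five atoms. The one change is the group on C9: an ethyl group in `CCC=C(C)C`, a trifluoroacetyl group in `CC(C)=CC(=O)C(F)(F)F`. The varied group therefore sits directly on an atom of a forming bond, and not further off.

From these structures one would expect the ester group to leave the azide comparatively electron-poor. The forecaster reasoned that a plain hydrocarbon alkene with three alkyl groups would pass electron density easily into such a dipole. For the trifluoroacetyl member the forecaster expected a mismatch, with both partners acting as acceptors and neither offering a high-lying donor orbital. The forecaster expected a further distortion cost from twisting the carbonyl group out of conjugation on pyramidalization of C9. Repulsion between the two carbonyl groups in the forming ring should add to this. The forecaster concluded that the ethyl member would have the lower barrier, and it guessed a definite size for the gap.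

Unless the sentence names something else, read every energy as electronic energy at ωB97M-V/def2-TZVP on geometries from B3LYP-D3(BJ)/def2-SVP in the gas phase and every barrier as measured from the separated molecules. The blind forecast that the ethyl member would have the lower barrier holds: the barrier in electronic energy above the separated molecules at ωB97M-V/def2-TZVP//B3LYP-D3(BJ)/def2-SVP in the gas phase for the ethyl member, 20.2 kcal/mol, is lower than that for the trifluoroacetyl member, 23.5 kcal/mol. The blind forecast of 3.0 kcal/mol for the gap by which the ethyl member would lie below the other, both barriers taken in electronic energy above the separated molecules at ωB97M-V/def2-TZVP//B3LYP-D3(BJ)/def2-SVP in the gas phase, came out 0.3 kcal/mol too small, which counts as a hit. Stated from one member to the other, the barrier in electronic energy above the separated molecules at ωB97M-V/def2-TZVP//B3LYP-D3(BJ)/def2-SVP in the gas phase of the ethyl member lies 3.3 kcal/mol below that of the trifluoroacetyl member.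

What do the two transition states look like? By bond order is meant the Wiberg bond order in the IAO basis, by charge the IAO charge, at B3LYP-D3(BJ)/def2-SVP. In each member the reacting atoms form a ring of five atoms at this point, and the transition state is early in both members. In the computed structures, the two forming bonds have made 34% of their change in bond order on average at the transition state of the ethyl member, while the two forming bonds have made 39% of their change in bond order on average at the transition state of the trifluoroacetyl member.

C9 carries the changed group, and the first question concerns this atom. The charge on C9 at the transition state of the ethyl member, -0.06 e, is more positive than that at the transition state of the trifluoroacetyl member, -0.16 e. Its partner in the forming bond is N8, at the end of the azide that bears the ester group. There, the charge on N8 at the transition state of the trifluoroacetyl member, -0.20 e, is more positive than that at the transition state of the ethyl member, -0.25 e. The other forming bond, N7-C5, joins the terminal nitrogen to the carbon with the two methyl groups. At that carbon, the charge on C5 at the transition state of the trifluoroacetyl member, 0.08 e, is more positive than that at the transition state of the ethyl member, 0.03 e. Then come N7 and the balance between the two forming bonds: the two members are about the same in the charge on N7 and the synchronicity, all at the transition state.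

Each member ends in its ring product, and the reaction energy in electronic energy between the separate, relaxed molecules of the two sides at ωB97M-V/def2-TZVP//B3LYP-D3(BJ)/def2-SVP in the gas phase for the ethyl member, -34.1 kcal/mol, is lower than that for the trifluoroacetyl member, -27.1 kcal/mol.

Does the charge on C5 at the transition state go along with the barrier here?

In this pair the lower barrier in electronic energy above the separated molecules at ωB97M-V/def2-TZVP//B3LYP-D3(BJ)/def2-SVP in the gas phase goes with the less positive charge on C5 at the transition state.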